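`CC(C)O/[CH:2]=[CH:1]\[CH2:5][O:7][C:4]#[N:6]>>CC(C)O[C@@H:2]([CH:1]=[CH2:5])[N:6]=[C:4]=[O:7]`

`Fc1cccc(/[CH:2]=[CH:1]\[CH2:5][O:7][C:4]#[N:6])c1>>Fc1cccc([C@@H:2]([N:6]=[C:4]=[O:7])[CH:1]=[CH2:5])c1`

As drawn, from left to right, either reaction is a [3,3]-sigmatropic rearrangement of an allylic cyanate or thiocyanate to an isocyanate or isothiocyanate.

Both reactions involve the same six reacting atoms: the alkene carbons C2 and C1, the methylene carbon C5, and the cyanate atoms O7, C4 and N6, with C5 bonded to O7, O7 to C4, and C4 triply bonded to N6. Each reactant is an allylic cyanate with its alkene drawn cis. At the transition state these atoms form a ring of six atoms. The new bond N6-C2 forms and O7-C5 breaks. In the same step, C1-C2 drops to a single bond, C5-C1 rises to a double bond, C4-O7 rises to a double bond and N6-C4 drops to a double bond. The one group changed from one member to the other sits on C2, an atom that gains a bond. In the isopropoxy member, C2 bears an isopropoxy group, joined through its oxygen. In the 3-fluorophenyl member, C2 bears a 3-fluorophenyl group, joined through a ring carbon, with the fluorine at the meta position of the ring. Each product is an isocyanate, with C4 between N6 and O7. In each product, C2 is a stereocentre bearing hydrogen, N6, the changed group and C1, and C1 and C5 make up a terminal vinyl group.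

Two barriers that lie 1.0 kcal/mol or less apart count as too close to call; all barriers here come from one level, B3LYP-D3(BJ)/def2-SVP, in the gas phase; both members' barriers are counted from the reactant at its lowest located minimum; one set of geometries, from B3LYP-D3(BJ)/def2-SVP, serves both kinds of energy, and the harmonic frequencies come from there too; 298.15 K and 1 atm, ideal gas, are the conditions of the free energies.

The isopropoxy member comes to a barrier of 9.3 kcal/mol in electronic energy, the 3-fluorophenyl member to one of 14.7 kcal/mol; between the two lies a gap of 5.4 kcal/mol, the isopropoxy member being the lower.

In free energy, the isopropoxy member has a barrier of 8.7 kcal/mol and the 3-fluorophenyl member one of 14.2 kcal/mol; between the two lies a gap of 5.5 kcal/mol, the isopropoxy member being the lower.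

The change from electronic energy to free energy moves the isopropoxy member's barrier by -0.6 kcal/mol and the 3-fluorophenyl member's by -0.5 kcal/mol; taken as the 3-fluorophenyl member's barrier less the isopropoxy member's, the gap is +5.4 kcal/mol in electronic energy and +5.5 kcal/mol in free energy, a move of 0.1 kcal/mol.

Taking the counted pairs of the class together, 206 pairs of 148 reactions, 0.6 kcal/mol is the median size of a barrier's move and 0.4 kcal/mol that of a gap's; eight of ten gaps move by 1.1 kcal/mol or less; 141 of the pairs have a gap that is called in electronic energy: in free energy the order is kept in 125 of these, turned round in none and too close to call in 16; this pair is among those counted.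

Where a further pair of the class comes in, take the gap in electronic energy as the estimate of the gap in free energy, usually to within 1.1 kcal/mol; a barrier by itself moves by 0.6 kcal/mol in the median, more than a gap (0.4 kcal/mol) but less than twice as far; how true the harmonic treatment is lies outside these numbers.

For this pair the gap's move is 0.1 kcal/mol: within the 1.1 kcal/mol that covers eight cases of ten; the order of the two holds, with the isopropoxy member the lower in electronic energy as in free energy.

How often such an estimate holds was counted on some computed cases of the class; for further cases it may hold less often.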